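At the reactant end of the path, before any bond has started to change, every atom of the step still belongs to one molecule, and the reaction as drawn is `C[C@H](C[Si](C)(C)C)[c:5]1[n:3][s:8][c:2](=O)[o:7]1>>C[C@H](C[Si](C)(C)C)[C:5]#[N+:3][S-:8].O=[C:2]=[O:7]`. As drawn, from left to right, this step is a loss of carbon dioxide from a 1,3,4-oxathiazol-2-one to a nitrile sulfide.

The reactant `C[C@H](C[Si](C)(C)C)[c:5]1[n:3][s:8][c:2](=O)[o:7]1` is a five-membered ring that holds two carbon atoms, one nitrogen, one sulfur and one oxygen. Going round the ring from C5, the atoms run N3, S8, C2, O7 and back to C5. C2 stands between S8 and O7 and carries an oxygen outside the ring as a carbonyl group. C5 stands between N3 and O7 and is the one ring atom that bears a carbon substituent. That substituent is attached through a tertiary carbon, a stereocentre with one hydrogen, one methyl group and one methylene group. The methylene group is joined to a trimethylsilyl group, which places silicon third along the chain from C5. N3, S8 and O7 bear no substituent at all.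

Two bonds break in this step: C5-O7 and S8-C2. Both are ring bonds. On one side they are linked by C2-O7 alone; on the other, by C5-N3 and the nitrogen-sulfur bond. Cutting the ring at these two places leaves two fragments. C2, O7 and the carbonyl oxygen make up carbon dioxide, `O=C=O`. C5, N3 and S8 stay with the side chain as the nitrile sulfide `C[C@@H](C#[N+][S-])C[Si](C)(C)C`, in which sulfur is the terminal atom of the chain.

Written with localised bonds, the ring has a single bond at C2-O7 and a double bond at C5-N3. C2-O7 rises to a double bond, and C2 ends with a double bond to each of its two oxygens. C5-N3 is drawn as a triple bond in the nitrile sulfide, which carries a formal positive charge on N3 and a formal negative charge on S8. The reactant and carbon dioxide are drawn with no formal charges. The nitrogen-sulfur bond and the bond from C5 to the side chain persist through the step, and the side chain itself is drawn unchanged on both sides. No bond forms between atoms that are apart in the reactant: each change here is a break or a change of order.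

At B3LYP-D3(BJ)/def2-SVP in the gas phase: electronic energies, counted from the minimum at the reactant end of the path; a bond's progress is the share made of its change in Wiberg bond order between the path's two ends. The step has a barrier of 30.7 kcal/mol and a reaction energy of +8.2 kcal/mol. The saddle point in numbers: C5-O7 2.06 Å (bond order 0.26) and S8-C2 2.15 Å (bond order 0.56). There the two breaking bonds have come 61% of their way on the mean; in its class, 44 steps computed alike, the median is 62% and eight of ten lie between 61% and 63%: this step lies at the lower edge of that span, within a point of its end. These steps split at their median reaction energy, +8.6 kcal/mol: the less uphill half has its saddle points at a median of 62%, the other half at 62%: within a point of each other: in this class the two halves do not part; this step is of the less uphill half. Three classes, computed alike and ordered by their median reaction energies, each with that median and, behind it, the median of how far the bonds have come at its saddle points: 67 steps of the kind an allylboration of an aldehyde: -36.4 kcal/mol, 38%; 53 steps of the kind a [2+2] cycloaddition of a ketene with an alkene to a cyclobutanone: -28.4 kcal/mol, 41%; this step's own class, 44 steps: +8.6 kcal/mol, 62%. In 100 of every 100 steps of this step's class the bond that stands in C5-O7's place is further along at the saddle point than the one in S8-C2's, in 0 the other way round; in 0 the two are level or no call can be made; in this step C5-O7 is the further along. In this step's class the bonds have come within one point of the class's median in eight of ten or more of the steps: so much to allow for on a next step of the class.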